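The trifluoromethyl member is `FC(F)(F)[C:4]#[N+:9][S-:7].C[C:5](c1cccnc1)=[CH2:2]>>C[C@@:5]1(c2cccnc2)[S:7][N:9]=[C:4](C(F)(F)F)[CH2:2]1`, and the hydrogen member is `[CH:4]#[N+:9][S-:7].C[C:5](c1cccnc1)=[CH2:2]>>C[C@:5]1(c2cccnc2)[S:7][N:9]=[CH:4][CH2:2]1`.

Taken from left to right as drawn, each of the two reactions is a 1,3-dipolar cycloaddition of a nitrile sulfide to an alkene.

The single change between the two: C4 carries a trifluoromethyl group in the trifluoromethyl member and a hydrogen atom in the hydrogen member. The left-hand side of each reaction holds two molecules. One is the nitrile sulfide, the chain C4, N9, S7, with a triple bond C4-N9, a positive formal charge on N9 and a negative one on S7. The other is the same alkene in both members: C5 bears a methyl group and a pyridine ring and is double-bonded to the methylene carbon C2.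

The right-hand side of each reaction is one molecule with a five-membered ring of one sulfur, one nitrogen and three carbons. Its ring atoms in sequence are C5, S7, N9, C4 and C2, and C2 closes back onto C5. The formal charges are gone. Two bonds form, C4-C2 and S7-C5. C4-N9 drops to a double bond, and C2-C5 drops to a single bond. Every pair of atoms bonded on the left is still bonded on the right.

The changed group sits directly on C4 on both sides. On the left, C4 is the end of the nitrile sulfide chain; on the right, it is a ring atom between N9 and C2. C4 is one of the atoms whose bonds change.

At neither level is a structure relaxed again: reactants and products stand as optimised at B3LYP-D3(BJ)/def2-SVP; lower means more negative or less positive, and a lower member is named only where the two differ by more than 1.0 kcal/mol; neither the kind of energy nor the medium changes: each number is an electronic reaction energy in the gas phase; one definition serves both members: right-hand side less left-hand side, taken between the separate, relaxed molecules of the two sides.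

At B3LYP/def2-SVP, -41.2 kcal/mol is computed as the reaction energy of the trifluoromethyl member, -35.4 kcal/mol as that of the hydrogen member; the two differ by 5.8 kcal/mol, with the trifluoromethyl member the lower.

The reaction energies at B3LYP-D3(BJ)/def2-SVP are -51.3 kcal/mol (the trifluoromethyl member) and -43.7 kcal/mol (the hydrogen member): a difference of 7.6 kcal/mol, and the trifluoromethyl member lies lower.

The difference, the hydrogen member's reaction energy less the trifluoromethyl member's, is what a formal exchange would cost or give: the hydrogen member's reaction forwards together with the trifluoromethyl member's backwards.

From B3LYP/def2-SVP to B3LYP-D3(BJ)/def2-SVP, -10.1 kcal/mol is the shift of the trifluoromethyl member's reaction energy and -8.3 kcal/mol that of the hydrogen member's; the difference reads +5.8 kcal/mol at B3LYP/def2-SVP and +7.6 kcal/mol at B3LYP-D3(BJ)/def2-SVP and so changes by 1.8 kcal/mol.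

From 638 reactions of this class 1,143 pairs were formed and counted: this change of level shifts a reaction energy by 10.1 kcal/mol and the difference within a pair by 0.8 kcal/mol, median sizes; in eight pairs out of ten the difference changes by at most 1.9 kcal/mol; for the 887 pairs that can be ranked at B3LYP/def2-SVP, the ranking at B3LYP-D3(BJ)/def2-SVP is the same in 799, reversed in 6 and too close to call in 82; the pairs counted for the class include this pair.

If a further pair from the class is to be judged, the difference at B3LYP-D3(BJ)/def2-SVP can be put equal to the one at B3LYP/def2-SVP, a rule that is off by 1.9 kcal/mol or less eight times out of ten; of the 887 ranked pairs the ranking survives in 799; a difference changes by 0.8 kcal/mol in the median, a reaction energy on its own shifts by 10.1 kcal/mol: at least twice as much; the accuracy of either level is not what these counts test.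

This pair's own difference changes by 1.8 kcal/mol between the two settings, within the rule's 1.9 kcal/mol; and the trifluoromethyl member keeps the lower reaction energy from B3LYP/def2-SVP to B3LYP-D3(BJ)/def2-SVP.

How often such an estimate holds was counted on some computed cases of the class; for further cases it may hold less often.

With the geometries unchanged, a better level, ωB97M-V/def2-TZVP, gives reaction energies of -59.5 kcal/mol for the trifluoromethyl member and -50.7 kcal/mol for the hydrogen member.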